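I start with the bonds in `O=[C:7]1[CH:8]=[CH:2][C@H:1]1c1ccoc1>>O=[C:7]=[CH:8]/[CH:2]=[CH:1]/c1ccoc1`. One bond has to break, and that is C7-C1. Nothing new forms between atoms that were unconnected. Three other bonds change as drawn. C7-C8 rises to a double bond. C2-C1 rises to a double bond. C8-C2 drops to a single bond.

That is my bookkeeping, and I check it atom by atom. On the left, C7 carries the oxygen by a double bond and is joined to C8 and C1. C8 and C2 share the ring double bond. C1 holds a hydrogen and the furan ring, and it is joined to C2 and C7. On the right, C7 has double bonds to the oxygen and to C8. C8 is joined to C2 by a single bond. C2 and C1 share a double bond. The furan ring stays on C1 on both sides. The reactant has a four-membered ring. The product is an open chain with the furan ring at one end.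

As drawn, from left to right, this step is an electrocyclic ring opening of a cyclobutenone to a vinylketene.

The drawing is done with. Open are the height of the path and the place of its summit. I fix my terms. Read every energy as electronic energy at B3LYP-D3(BJ)/def2-SVP in the gas phase unless the sentence names something else, and every barrier as measured from the minimum at the reactant end of the path. For the bonds, by bond order is meant the Wiberg bond order in the IAO basis.

Now I walk the path from the reactant end. C7-C1 is my gauge, as the one bond that breaks. How long is C7-C1 partway along the path? The point at 50% of the stretch of the path in which the bonds change has an electronic energy at B3LYP-D3(BJ)/def2-SVP in the gas phase of 18.5 kcal/mol above the minimum at the reactant end of the path, with 2.02 Å for C7-C1 (bond order 0.53). Where does C7-C1 reach half of its change? C7-C1 reaches half of its change at 55% of the stretch of the path in which the bonds change.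

I note that place and move on to the summit. Where does the transition state lie? 58% of that stretch lies before the transition state. The saddle point carries a barrier above the minimum at the reactant end of the path, in electronic energy at B3LYP-D3(BJ)/def2-SVP in the gas phase that comes to 19.5 kcal/mol. Beside it stands a barrier above the minimum at the reactant end of the path, in electronic energy at ωB97M-V/def2-TZVP//B3LYP-D3(BJ)/def2-SVP in the gas phase that comes to 24.2 kcal/mol. How far has the breaking bond come there? Early or late is judged here by the bond order: the breaking bond has come 56% of its way at the transition state (early under 40%, late over 60%), which makes it central; the place on the way, in per cent of the stretch, is a second measure. The path runs in one stage.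

Past the saddle point I look at C7-C1 once more. The point at 96% of the stretch of the path in which the bonds change has an electronic energy at B3LYP-D3(BJ)/def2-SVP in the gas phase of 8.5 kcal/mol above the minimum at the reactant end of the path, with 2.42 Å for C7-C1 (bond order 0.11). From the point at 96% of that stretch the energy has 17.9 kcal/mol yet to fall to the minimum at the product end of the path. The step has a -9.4 kcal/mol reaction energy between the minima at the two ends of the path, in electronic energy at B3LYP-D3(BJ)/def2-SVP in the gas phase.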